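Looking at `CC/[CH:2]=[N+:6](/C)[CH2-:1].CCO[C:8]#[CH:5]>>CCO[C:8]1=[CH:5][C@H:2](CC)[N:6](C)[CH2:1]1`, the forecaster thought first of C1 and C2 on either side of N6. The step drawn here, read from left to right, is a 1,3-dipolar cycloaddition of an azomethine ylide to an alkyne. Partner A is `[CH2-:1]/[N+:6](C)=[CH:2]\CC`, which bears C1, C2 and N6, and partner B is `[CH:5]#[C:8]OCC`, which bears C5 and C8. In the drawing of partner A, N6 bears a formal positive charge and a methyl group, C1 is a methylene carbon with a formal negative charge, and C2 carries the ethyl group. In partner B, C5 is the terminal alkyne carbon and C8 bears the ethoxy group. Two bonds form, C2-C5 and C1-C8, and the ring of the product `CCO[C:8]1=[CH:5][C@H:2](CC)[N:6](C)[CH2:1]1` holds N6, C1, C2, C5 and C8, with a double bond between C5 and C8.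

The forecaster reasoned that the unsubstituted methylene terminus C1 would carry the largest nucleophilic coefficient of the dipole. It thought that the ethyl-bearing C2 would be the less accessible end and would share its electron density with the iminium unit. The forecaster argued that the ethoxy group would polarize the alkyne and make the oxygen-bearing C8 the electrophilic end for an incoming nucleophile. The terminal C5 was thought to carry the alkyne's own nucleophilic density. The forecaster concluded that C1 reaching toward C8 would be the dominant interaction at the transition state. C1-C8 should therefore be the shorter of the two forming bonds, and C2-C5 should stay the longer.

On the barrier, the forecaster assumed that both partners would be electron-rich and that the frontier orbital gap would be no especially small one. It argued that this would not be a fast cycloaddition. Azomethine ylides were thought to be intrinsically reactive, and the alkyne was expected to offer slight resistance. The forecaster reasoned that organizing two molecules into one cyclic arrangement would add an entropic cost. The forecaster judged that the step would be strongly exothermic, since two strong sigma bonds would form and the charge separation of the ylide would be destroyed. The transition state should then resemble the reactants and be early, with long forming bonds.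

The optimised saddle point has a single imaginary frequency of 230i cm-1, and the path runs in one stage. The structure places C1-C8 measuring 2.44 Å at the transition state. The forecast of 2.25 Å for C1-C8 turned out 0.19 Å too short. The other forming bond shows C2-C5 measuring 2.74 Å. The forecast of 2.45 Å for C2-C5 turned out 0.29 Å too short. At the far end of the path, the ring closes with C1-C8 measuring 1.50 Å at the product end of the path and C2-C5 measuring 1.51 Å.

How far have these bonds come at the saddle point? The bond orders are of Wiberg's kind, in the IAO basis and the charges are IAO charges, at B3LYP-D3(BJ)/def2-SVP. The electronic structure there has C1-C8 with a bond order of 0.19 at the transition state, next to C2-C5 with a bond order of 0.15. In the same structure, the bonds of the dipole and the alkyne appear as C2-N6 with a bond order of 1.37, C1-N6 with a bond order of 1.32 and C5-C8 with a bond order of 2.56. C1-C8 stands at 17% of its change in bond order, and C2-C5 stands at 13% of its change in bond order. On average the two forming bonds stand at 15% of their change in bond order. As for the look of the saddle point, the blind forecast that the transition state would be early holds: the transition state is early. Between the two forming bonds, at the transition state, C1-C8 and C2-C5 are about equally far along, with a synchronicity of 0.86 at the transition state. Between the partners, partner A has given up 0.15 e of charge at the transition state, and partner B has taken up 0.15 e of charge at the transition state.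

The energies remain. Unless something else is named, barriers are counted from the complex of the two partners and given in free energy (harmonic, 1 atm), in the gas phase, at ωB97X-D/def2-TZVP//B3LYP-D3(BJ)/def2-SVP. The electronic distortion energy of partner A at B3LYP-D3(BJ)/def2-SVP in the gas phase, 4.6 kcal/mol, is smaller than that of partner B, 6.2 kcal/mol. Opposite these costs stands an electronic interaction energy of -11.7 kcal/mol between the two distorted partners at the transition state at B3LYP-D3(BJ)/def2-SVP in the gas phase. Across the step as a whole, the calculation arrives at a -82.2 kcal/mol reaction energy at ωB97X-D/def2-TZVP//B3LYP-D3(BJ)/def2-SVP in the gas phase, in free energy (harmonic, 1 atm), between the minima at the two ends of the path. With the saddle point and the minima on both sides kept as optimised at B3LYP-D3(BJ)/def2-SVP, the barrier in free energy (harmonic, 1 atm) above the complex of the two partners in the gas phase comes to 6.0 kcal/mol at B3LYP-D3(BJ)/def2-SVP, 7.8 kcal/mol at M06-2X/def2-TZVP, 7.9 kcal/mol at ωB97X-D/6-311+G(d,p), 7.3 kcal/mol at ωB97X-D/def2-SVP and 8.7 kcal/mol at ωB97X-D/def2-TZVP. The blind forecast of 20.0 kcal/mol for the barrier in free energy (harmonic, 1 atm) above the complex of the two partners at ωB97X-D/def2-TZVP//B3LYP-D3(BJ)/def2-SVP in the gas phase turned out 11.3 kcal/mol too high.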